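How high is the barrier for the step `COC(=O)[C:9]1=[CH:8][C@H:4]2[C@@](C)(SC)C[C@@H:7]1[O:6][C:1]2=O>>COC(=O)[C:9]1=[CH:7]C[C@](C)(SC)[CH:4]=[CH:8]1.O=[C:1]=[O:6]`, and what does its transition state look like?

The forecaster pictured the bridging carbon dioxide fragment leaving the molecule, with the ring left behind as a cyclohexadiene. The forecaster reasoned that the great stability of the small linear product and the gain of conjugation in the ring would pull the step forward. Let us read the drawing the same way, one atom at a time.

The reactant has a six-membered carbon ring. C9 carries the ester group and is joined by a double bond to C8. C8 is bonded to C4, and from C4 the ring runs on through a carbon with a methyl group and a methylthio group, then through a methylene carbon, to C7, which is bonded to C9. C4 and C7 are also linked by a bridge of two atoms: C1, a carbonyl carbon bonded to C4, and O6, which links C1 to C7. C4-C1 and C7-O6 are the two bonds that break, and the bridge leaves as carbon dioxide. In the same step C4-C8 rises to a double bond, C9-C7 rises to a double bond, O6-C1 rises to a double bond, and C8-C9 drops to a single bond. The product is a ring with two double bonds, with the ester group still on C9.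

The step drawn here, read from left to right, is a retro-Diels-Alder loss of carbon dioxide from the bicyclic adduct of a 2-pyrone and an alkene.

The forecaster reasoned that any radical or zwitterionic character at C4 or C7 would spread onto the double bond and its ester, which is mistaken for C7: from there it can spread to C8, but not into the ester. The forecaster judged C7-O6 to be the weaker and more polar of the two bonds, and it thought C4-C1 would be the stiffer one. The forecaster concluded that the transition state should be central, with each of the two bonds stretched to a length of its own. The forecaster argued that the product diene would bring only a moderate driving force. It reasoned that the ester conjugation and the opening of the bicyclic skeleton would shave something off the barrier.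

Now we can set the drawing beside the calculation, starting with the convention for the energies. What follows is electronic energy at ωB97M-V/def2-TZVP on geometries from B3LYP-D3(BJ)/def2-SVP in the gas phase wherever nothing else is named, with each barrier counted from the minimum at the reactant end of the path. The whole step, from one end of the path to the other, comes with a -7.9 kcal/mol reaction energy in electronic energy between the minima at the two ends of the path at ωB97M-V/def2-TZVP//B3LYP-D3(BJ)/def2-SVP in the gas phase. What about the climb to the saddle point? The barrier in electronic energy above the minimum at the reactant end of the path in the gas phase, always with the saddle point and the minima on both sides as optimised at B3LYP-D3(BJ)/def2-SVP, comes to 29.5 kcal/mol at B3LYP-D3(BJ)/def2-SVP, 27.0 kcal/mol at B3LYP-D3(BJ)/def2-TZVP, 33.6 kcal/mol at ωB97X-D/6-311+G(d,p), 36.6 kcal/mol at ωB97X-D/def2-SVP and 35.8 kcal/mol at ωB97M-V/def2-TZVP. The blind forecast of 29.0 kcal/mol for the barrier in electronic energy above the minimum at the reactant end of the path at ωB97M-V/def2-TZVP//B3LYP-D3(BJ)/def2-SVP in the gas phase was 6.8 kcal/mol too low.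

Now the geometry, one breaking bond at a time. Take the carbon-carbon bond of the bridge. The optimised reactant has C4-C1 measuring 1.53 Å at the reactant end of the path. The optimised saddle point has C4-C1 measuring 1.80 Å at the transition state. The forecast of 2.30 Å for C4-C1 was 0.50 Å too long.

Turn to the carbon-oxygen bond of the bridge. On the reactant side the calculation has C7-O6 measuring 1.45 Å at the reactant end of the path. The saddle point has C7-O6 measuring 2.13 Å at the transition state. The forecast of 2.05 Å for C7-O6 was 0.08 Å too short, which counts as a hit.

The last question is where the transition state stands on the way from one end of the path to the other. Bond orders are Wiberg bond orders in the IAO basis and charges are IAO charges, at B3LYP-D3(BJ)/def2-SVP. For the two bonds that break, the structure shows a bond order of 0.57 for C4-C1 at the transition state and a bond order of 0.30 for C7-O6. Elsewhere in it stand a bond order of 1.27 for C4-C8, a bond order of 1.36 for C9-C7 and a bond order of 1.50 for O6-C1. Beside them comes a bond order of 1.39 for C8-C9. C4-C1 has covered 38% of the way to its product bond order, and C7-O6 has covered 67% of the way to its product bond order. On average the two breaking bonds stand at 53% of their change in bond order. The pair also carries a synchronicity of 0.73 at the transition state. The blind forecast that the transition state would be central holds: the transition state is central.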